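`Br[c:6]1[cH:7][cH:2]o[cH:9]1.CO/[CH:1]=[CH:5]/C#N`

We start from one swap on the board: the group on C6 of the furan ring, bromo in `Br[c:6]1[cH:7][cH:2]o[cH:9]1` and cyano in `N#C[c:6]1[cH:7][cH:2]o[cH:9]1`. The other molecule, `CO/[CH:1]=[CH:5]/C#N`, stays the same in both reactions. Let us place that group against the reacting atoms. The two new bonds are C2-C1 and C9-C5, and at the transition state of each member the reacting atoms form a ring of six atoms, endo. C6 takes part in neither new bond: it stands right next to C9, while C7 lies between it and C2. That gives us our questions. How high is the barrier with each group? What happens at C9-C5, the new bond beside the group? And what happens at C2-C1, the new bond on the other side of the ring?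

We begin with the convention for the board: energies are given in electronic energy at ωB97M-V/def2-TZVP//B3LYP-D3(BJ)/def2-SVP in the gas phase, unless something else is named, and a barrier is counted from the separated molecules. With that agreed, the calculation tells us that going from the bromo member to the cyano member raises the barrier in electronic energy above the separated molecules at ωB97M-V/def2-TZVP//B3LYP-D3(BJ)/def2-SVP in the gas phase by 2.4 kcal/mol, from 28.1 kcal/mol to 30.5 kcal/mol. For the bonds we also take one measure throughout: bond orders are Wiberg bond orders in the IAO basis, at B3LYP-D3(BJ)/def2-SVP.

Now we look at each transition state, starting at the bond beside the group. C9-C5 at the transition state of the bromo member, 2.22 Å, is longer than that bond at the transition state of the cyano member, 2.11 Å. As for its bond order, the share of its change in bond order that C9-C5 has made at the transition state of the bromo member, 41%, is smaller than that at the transition state of the cyano member, 48%. We cross the ring to C2-C1. C2-C1 at the transition state of the bromo member, 1.96 Å, is shorter than that bond at the transition state of the cyano member, 2.04 Å. For its bond order, the share of its change in bond order that C2-C1 has made at the transition state of the bromo member, 55%, and that at the transition state of the cyano member, 51%, are about the same.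

We read each member on its own now, setting its two new bonds beside each other. C2-C1 at the transition state of the bromo member, 1.96 Å, is shorter than C9-C5, 2.22 Å. C2-C1 at the transition state of the cyano member, 2.04 Å, is shorter than C9-C5, 2.11 Å, and at the transition state of the cyano member, C2-C1 and C9-C5 are about equally far along. Stepping back to the path as a whole, the transition state is central in both members.

Where does each reaction end up? The reaction energy in electronic energy between the separate, relaxed molecules of the two sides at ωB97M-V/def2-TZVP//B3LYP-D3(BJ)/def2-SVP in the gas phase for the cyano member, -5.9 kcal/mol, is higher than that for the bromo member, -9.4 kcal/mol.

And does the distance at the transition state go along with the barrier in this pair? In this pair the lower barrier in electronic energy above the separated molecules at ωB97M-V/def2-TZVP//B3LYP-D3(BJ)/def2-SVP in the gas phase goes with the shorter C2-C1 distance at the transition state.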